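What the forecaster could see was the drawn step and the list of bonds that change; what it could not see was any number from the calculation. The step is drawn as `CCCC#C[C@@]1(C(F)(F)F)OC(=O)N[c:2]2c1c(F)c[cH:1][cH:3]2.F[C:4](F)F>>CCCC#C[C@@]1(C(F)(F)F)OC(=O)N[C:2]2=C1C(F)=C[CH:1][C@@H:3]2[C:4](F)(F)F`. The change drawn is an attack of a small carbon radical on a ring carbon of a six-membered aromatic ring.

In the substrate, a six-membered aromatic ring carries a fluorine and is fused to a second six-membered ring, which holds the nitrogen, the carbonyl group and a quaternary carbon. That quaternary carbon bears a trifluoromethyl group and an alkynyl chain. C2 bears the nitrogen, and C3 lies between C2 and C1, with a hydrogen on C3. C3-C4 forms between the two reactants, and nothing is drawn as breaking. In the product as drawn, C3 is tetrahedral and the unpaired electron stands on C1.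

The forecaster pictured the trifluoromethyl radical as a strongly electrophilic partner. It reasoned that the nitrogen on C2 would favour charge transfer from ring to radical at the transition state. It assumed that the ring fluorine and the quaternary carbon would withdraw some density. The forecaster judged approach to C3 to be open because C3 carried only hydrogen. The forecaster thought the step clearly exothermic because a strong carbon-carbon bond would form and the new radical would be well stabilised. It concluded that the transition state should be early, with a long forming bond. It reasoned that the entropy lost on combining two separated species would dominate the free energy barrier. Soft modes at the transition state should offset part of that cost.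

Gas-phase free energy (1 atm, 298 K, Grimme's treatment of low modes) is meant, counted from the separated molecules. Both energies and geometries are those of a neural network potential named OrbMol v2.

For the height of this step, the computation shows a 14.2 kcal/mol barrier. The blind guess of 11.0 kcal/mol for the barrier lies 3.2 kcal/mol under the calculated value. Next comes a -10.1 kcal/mol reaction energy between the isolated, relaxed molecules of the two sides. The path started from one starting conformer.

The geometry begins with the ring. C3-C1 and C2-C3 belong to the aromatic ring of the substrate, and each drops to a single bond in the product as drawn. The calculation finds C3-C1 measuring 1.38 Å at the reactant end of the path and C2-C3 at 1.39 Å at the path's reactant end. The saddle point shows a C3-C1 distance of 1.41 Å at the saddle point and C2-C3 at 1.42 Å in the transition structure. The optimised structure on the other side has a C3-C1 length of 1.50 Å in the path's last minimum and C2-C3 at 1.50 Å at the end of the path.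

The bond that forms comes out with C3-C4 of length 1.54 Å in the path's last minimum and C3-C4 at 2.19 Å at the saddle. The guess of 2.32 Å for C3-C4 is 0.13 Å longer than the calculated value. The potential stands in for ωB97M-V/def2-TZVPD. To match DFT on steps of this kind, the energy of the separated reactants was raised by four tenths of a kcal/mol.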